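Look first at what sits on the reacting atoms in `O=C(C(F)(F)F)[C:6]#[N+:3][S-:8].CC[C:2]#[C:7]C(=O)OC>>CC[c:2]1[s:8][n:3][c:6](C(=O)C(F)(F)F)[c:7]1C(=O)OC`. C6 carries the trifluoroacetyl group and is bonded to N3, which in turn is bonded to the end atom S8. Across from this chain lies the triple bond of the second molecule, with the methyl ester group on C7 and the ethyl group on C2. C6-C7 and S8-C2 are the new bonds. The molecule on the right holds a five-membered ring that carries all three groups.

As drawn, from left to right, this step is a 1,3-dipolar cycloaddition of a nitrile sulfide to an alkyne.

What could a chemist foresee from the drawing alone? The forecaster reasoned that both partners were electron-poor and that the orbital match would be imperfect. The forecaster argued that the barrier would therefore sit above the one for an electron-rich alkyne. Nitrile sulfides should still be fragile, high-energy dipoles with weak terminal bonding, and such cycloadditions should be intrinsically easy. For the overall change, the forecaster pictured an unstable dipole and a triple bond becoming a ring with two new sigma bonds. Two pi bonds should be traded for those sigma bonds, and the ring should gain extra stabilization. The forecaster concluded that the step should run downhill.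

How high is the saddle point, then? The word barrier needs care, since one saddle point can be quoted as several correct numbers. For the figures that follow, the level is ωB97M-V/def2-TZVP//B3LYP-D3(BJ)/def2-SVP in the gas phase and the energies are given in electronic energy, unless something else is named; a barrier is counted from the separated molecules. On that footing the calculation places the saddle point at a 6.2 kcal/mol barrier in electronic energy above the separated molecules at ωB97M-V/def2-TZVP//B3LYP-D3(BJ)/def2-SVP in the gas phase. On the height of this climb, the blind forecast of 11.0 kcal/mol for the barrier in electronic energy above the separated molecules at ωB97M-V/def2-TZVP//B3LYP-D3(BJ)/def2-SVP in the gas phase was 4.8 kcal/mol too high.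

Now go through the kinds of energy one at a time. Zero-point energy is the vibrational energy that a molecule keeps even at absolute zero. With that term included, the saddle point stands at a 6.7 kcal/mol barrier in electronic energy with zero-point energy above the separated molecules at ωB97M-V/def2-TZVP//B3LYP-D3(BJ)/def2-SVP in the gas phase. Enthalpy is the next kind, with a 6.5 kcal/mol barrier in enthalpy above the separated molecules at ωB97M-V/def2-TZVP//B3LYP-D3(BJ)/def2-SVP in the gas phase. Free energy comes next, and the calculation arrives at a 20.4 kcal/mol barrier in free energy (harmonic, 1 atm) above the separated molecules at ωB97M-V/def2-TZVP//B3LYP-D3(BJ)/def2-SVP in the gas phase. The treatment of the low modes leads to a 21.1 kcal/mol barrier in free energy (low modes after Grimme, 1 atm) above the separated molecules at ωB97M-V/def2-TZVP//B3LYP-D3(BJ)/def2-SVP in the gas phase. The standard state is the remaining choice, and the harmonic treatment then comes to an 18.5 kcal/mol barrier in free energy (harmonic, 1 M) above the separated molecules at ωB97M-V/def2-TZVP//B3LYP-D3(BJ)/def2-SVP in the gas phase. The same standard state with the low modes treated gives a 19.2 kcal/mol barrier in free energy (low modes after Grimme, 1 M) above the separated molecules at ωB97M-V/def2-TZVP//B3LYP-D3(BJ)/def2-SVP in the gas phase.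

Where does the step lead? The path ends with a reaction energy of -88.4 kcal/mol in electronic energy between the minima at the two ends of the path at ωB97M-V/def2-TZVP//B3LYP-D3(BJ)/def2-SVP in the gas phase. Beside it stands a reaction energy of -75.0 kcal/mol in electronic energy between the minima at the two ends of the path at B3LYP-D3(BJ)/def2-SVP in the gas phase. The step also has a reaction energy of -96.3 kcal/mol in electronic energy between the separate, relaxed molecules of the two sides at ωB97M-V/def2-TZVP//B3LYP-D3(BJ)/def2-SVP in the gas phase. The blind forecast of -66.0 kcal/mol for the reaction energy in electronic energy between the separate, relaxed molecules of the two sides at ωB97M-V/def2-TZVP//B3LYP-D3(BJ)/def2-SVP in the gas phase was 30.3 kcal/mol too high.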